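Bonds to make and break, named by their labels, all in one drawing: `FC(F)[C:5]#[N+:3][S-:9].CC[C:7](C1CC1)=[O:6]>>CC[C@:7]1(C2CC2)[S:9][N:3]=[C:5](C(F)F)[O:6]1`. The step drawn here, read from left to right, is a 1,3-dipolar cycloaddition of a nitrile sulfide to a carbonyl group. Left side, two molecules. `FC(F)[C:5]#[N+:3][S-:9]` is the nitrile sulfide, a chain of S9, N3 and C5, with a formal minus charge on S9 and a formal plus charge on N3; C5 is triple-bonded to N3 and carries a difluoromethyl group. `CC[C:7](=[O:6])C1CC1` is a ketone: C7 is double-bonded to O6 and carries an ethyl group and a cyclopropyl group. Right side, one molecule: `CC[C@@:7]1(C2CC2)[O:6][C:5](C(F)F)=[N:3][S:9]1`. New on that side are C5-O6 and S9-C7, two bonds forming, each joining one starting molecule to the other. No atom pair loses its bond outright, but two drawn bonds change: C5-N3 drops from a triple to a double bond, and O6-C7 drops to a single bond. The new bonds close a five-membered ring holding one sulfur, one nitrogen, one oxygen and two carbons. S9 and O6, each a terminal atom on the left, are ring members with two bonds each on the right. Both formal charges are gone from the product as drawn. C7 now bears four different groups, making it a stereocentre, and the product is drawn as one configuration. For both reaction energies the reactant side's energy is taken off the product side's: a difference between the separate, relaxed molecules of the two sides; in this class two molecules become one; energies, geometries and harmonic frequencies alike come from B3LYP-D3(BJ)/def2-SVP, gas phase; each species counts as an ideal gas at 1 atm, 298.15 K. This step's reaction energy is -34.5 kcal/mol in electronic energy and -16.4 kcal/mol in free energy: a correction of +18.1 kcal/mol. +15.9 kcal/mol is the entropy term by itself: two freely moving molecules have become one, which trades translation and rotation for vibration; beside the entropy term stands +2.2 kcal/mol of zero-point energy and thermal enthalpy. Whatever the class, over 22,021 computed steps in which two molecules become one, the largest with 28 non-hydrogen atoms, the correction has a median of +18.1 kcal/mol, and four in five lie between +16.1 kcal/mol and +19.7 kcal/mol; a step of an unknown class can go by this: add 18.1 kcal/mol to its electronic reaction energy, give or take 2.0 kcal/mol. That count is mostly of cycloadditions, though, and a whole class of any kind can lie outside its margin, often at about 15 kcal/mol. Within the class, over 63 counted steps, the correction has its median at +17.1 kcal/mol; +15.7 kcal/mol to +18.1 kcal/mol holds four of five; this step lies at the upper end of that range. The finer rule puts the reaction energy in free energy of a further step of the class at its electronic reaction energy plus 17.1 kcal/mol, margin 1.4 kcal/mol, that range's farthest reach from its median; both margins are on the correction between the two kinds of energy, neither on the level's own error. For this step the coarser estimate, -16.4 kcal/mol, meets the computed value to the tenth. By the class's rule the estimate is -34.5 kcal/mol plus 17.1 kcal/mol, or -17.4 kcal/mol: a gap of 1.0 kcal/mol to the computed -16.4 kcal/mol, inside that rule's margin of 1.4 kcal/mol; on this step the rule by the count of molecules is the closer of the two. B3LYP-D3(BJ)/def2-SVP puts this step's electronic reaction energy too high: on the same geometries ωB97M-V/def2-TZVP gives -42.6 kcal/mol.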